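`c1cc(-c2c(F)cc([C@H:6](C)[C:2]([NH:4][c:1]3[cH:5]cccc3Cl)=[O:7])cc2)ccc1`

Begin with the rings. A phenyl ring is bonded directly to a benzene ring, and that benzene ring carries fluorine on the carbon beside the join. The carbon opposite the join is bonded to C6, which also holds a methyl group and a hydrogen. A further benzene ring hangs off the nitrogen through C1. Chlorine sits on the ring carbon beside C1, and on the other flank of C1 is C5, which carries hydrogen. Here is the whole thing: `c1cc(-c2c(F)cc([C@H:6](C)[C:2]([NH:4][c:1]3[cH:5]cccc3Cl)=[O:7])cc2)ccc1`

The step is a turn around the bond from carbon to nitrogen in an N-aryl amide. The axis is C2-N4, and each end of it has its own pair of neighbours: C2 holds O7 and C6, while N4 holds H4 and C1. Energies and geometries were computed with the neural network potential OrbMol v2. The biaryl unit stays far out on the C6 side, while the chlorine-bearing ring rides directly on the moving nitrogen.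

The drawing leaves plenty open, and I want these answered in order. Which neighbour of N4 faces O7 at each end of the motion? How far do the dihedrals travel, and where do they sit at the top? Does C2-N4 stretch on the way up, and does N4 stay level with its neighbours or fold? Do the carbonyl and the C2-C6 bond take part? Does the chlorine-bearing ring stay put on its own bond? And what does the whole turn cost?

The side of O7 is held by C1 at the outset and by H4 at the finish. The dihedral angle O7-C2-N4-H4 passes from about 180° through 64° at the top to about -5°. The torsion angle O7-C2-N4-C1 moves from about -5° through -69° at the top to about -175°. At the top C1 and H4 straddle the carbonyl plane and lean toward O7.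

Next, the bonds. At the outset C2-N4 is 1.37 Å, at the top 1.45 Å, at the finish 1.37 Å. At the top the total of the bond angles around N4 comes to about 345°; it is 360° at the outset and 360° at the finish. C2-O7 is 1.21 Å at the outset, 1.20 Å at the top and 1.21 Å at the finish. At the outset C2-C6 is 1.53 Å, at the top 1.52 Å, at the finish 1.53 Å.

Then the aryl group. N4-C1 turns as well on the way. At the top the tilt about N4-C1, counted from flat, comes to about 20°; it is about 0° at the outset and about 80° at the finish.

A note on the numbers before I use them. OrbMol v2 approximates ωB97M-V with def2-TZVPD. Now the energy ledger, which I keep on one scale. The zero is the starting minimum, with gas-phase electronic energy, save where noted. The top of the path stands at a 14.9 kcal/mol barrier in electronic energy, paired with 13.3 kcal/mol in electronic energy for the reverse step. The path started from one starting conformer. The step ends 1.6 kcal/mol above its start in electronic energy. In free energy at 298 K the end lies at 2.4 kcal/mol against the start. Thermal corrections put the turn at 15.4 kcal/mol as the free energy of activation at 298 K and one atmosphere (Grimme's treatment of low modes). Just one of the two paths over the top was followed.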